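How close can someone come to this barrier and this transition state with nothing but the structures to go on?

That is a fair thing to ask, so let us take it slowly. The forecaster saw only the structures and the bonds that change; it saw no number of the calculation. Here is the step as drawn: `CC(=O)c1ccc(/[N:2]=[CH:5]/[CH:1]=[CH:9]\[CH3:8])cc1>>CC(=O)c1ccc([NH:2]/[CH:5]=[CH:1]\[CH:9]=[CH2:8])cc1`.

As drawn, from left to right, this step is a [1,5] sigmatropic shift of hydrogen from a methyl group, cis to the imine carbon and facing the lone pair of nitrogen, to the nitrogen of a 1-azadiene, giving a dienamine.

Let us read the left side together, atom by atom. N2 is joined to the aromatic ring and double-bonded to C5. C5 is joined to C1, C1 is double-bonded to C9, and C9 carries the methyl carbon C8, which holds H8. An acetyl group stands para to the nitrogen on the ring. Now read across to the right side. H8-C8 breaks and H8-N2 forms. C8-C9 rises to a double bond, C9-C1 drops to a single bond, C1-C5 rises to a double bond, and C5-N2 drops to a single bond. Anyone can get that far from the drawing alone.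

The harder part is the energy, and here the forecaster had to argue from the groups. The forecaster mistook the methyl end, which is allylic, for an unactivated one, and reasoned that breaking the carbon-hydrogen bond there should be costly. It reasoned that the nitrogen lone pair should help bind the hydrogen and bring the barrier down somewhat. The forecaster judged that the para acetyl group would act in two ways at once. It would make N2 less willing to accept the hydrogen, and it would stabilise the product through conjugation. The forecaster thought these two effects should roughly cancel. The forecaster concluded with one figure for the free-energy barrier.

The forecaster then turned to the shape of the saddle point. The forecaster pictured the hydrogen roughly midway between C8 and N2. It expected the forming bond to be the shorter of the two, since equilibrium bonds to nitrogen should be shorter. The forecaster reasoned that a step close to thermoneutral should have a central transition state.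

Now we can open the calculation, and we start with the height of the climb. Unless something else is named, an energy here is a free energy (low modes after Grimme, 1 atm) at ωB97M-V/def2-TZVP on geometries from B3LYP-D3(BJ)/def2-SVP in the gas phase and a barrier is counted from the reactant at its lowest located minimum. For this step the calculation gives a barrier that comes to 28.7 kcal/mol in free energy (low modes after Grimme, 1 atm) above the reactant at its lowest located minimum at ωB97M-V/def2-TZVP//B3LYP-D3(BJ)/def2-SVP in the gas phase. The blind forecast of 33.0 kcal/mol for the barrier in free energy (low modes after Grimme, 1 atm) above the reactant at its lowest located minimum at ωB97M-V/def2-TZVP//B3LYP-D3(BJ)/def2-SVP in the gas phase proved 4.3 kcal/mol too high. The two ends of the step are separated by a 2.1 kcal/mol reaction energy in free energy (low modes after Grimme, 1 atm) between the reactant and the product, each at its lowest located minimum at ωB97M-V/def2-TZVP//B3LYP-D3(BJ)/def2-SVP in the gas phase.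

Next, look at the saddle point itself, which carries a single imaginary frequency of 1837i cm-1. The path runs in one stage. The bond that breaks opens the path with H8-C8 measuring 1.10 Å at the reactant end of the path, and next comes H8-C8 measuring 1.39 Å at the transition state. The forecast of 1.40 Å for H8-C8 proved 0.01 Å too long, which counts as a hit. The new bond on nitrogen has its reference in H8-N2 measuring 1.02 Å at the product end of the path. Set beside that stands H8-N2 measuring 1.34 Å at the transition state. The forecast of 1.30 Å for H8-N2 proved 0.04 Å too short, which counts as a hit.

Lengths are one view of the saddle point, and the electrons give another. Bond orders are Wiberg bond orders in the IAO basis and charges are IAO charges, at B3LYP-D3(BJ)/def2-SVP. The two bonds to the moving hydrogen show a bond order of 0.43 for H8-N2 at the transition state and a bond order of 0.46 for H8-C8. The chain shows a bond order of 1.36 for C8-C9 and a bond order of 1.36 for C1-C5. Beside them stand a bond order of 1.47 for C9-C1 and a bond order of 1.48 for C5-N2.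

The charges are best read in pairs, each atom at both points. The moving hydrogen shows a charge of 0.16 e on H8 at the reactant end of the path and a charge of 0.21 e on H8 at the transition state. The carbon it leaves shows a charge of -0.39 e on C8 at the reactant end of the path and a charge of -0.45 e on C8 at the transition state. The nitrogen shows a charge of -0.27 e on N2 at the reactant end of the path and a charge of -0.24 e on N2 at the transition state.

That leaves the question of where on the path the saddle point stands. H8-N2 has made 48% of its change in bond order, and H8-C8 has made 52% of its change in bond order. On average the two forming and breaking bonds stand at 50% of their change in bond order. The calculation also reports a synchronicity of 0.96 at the transition state. At the transition state, H8-C8 and H8-N2 are about equally far along. The blind forecast that the transition state would be central holds: the saddle point is central.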